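What has to happen to the bonds in `[CH:8]#[C:2][CH:3]1[N:6]=[CH:9]1>>[CH:8]1=[C:2]=[CH:3][N:6]=[CH:9]1`, and how high is the barrier of this step?

C9-C8 has to be made and C9-C3 has to be broken. What is called its class here: steps of two public data sets, computed anew, whose bonds form, break and change in order between the same elements and in the same pattern as this one's.

Start with the reactant, atom by atom. Its core is a three-membered ring of C3, N6 and C9. The ring holds one double bond, between N6 and C9, and a single bond joins N6 to C3. C9 carries one hydrogen, and its single bond to C3 closes the ring. C3 has four single bonds: to N6, to C9, to one hydrogen and, outside the ring, to an ethynyl group. That group runs from C3 through C2 to the terminal C8, with a triple bond between C2 and C8 and one hydrogen on C8. No atom bears a formal charge. The product holds the same atoms, and each hydrogen stays on its carbon, so this step is an isomerisation.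

Now take the bonds in turn. C9-C3 breaks, and the three-membered ring is open. C9-C8 forms, and this new bond links the ring atom C9 to the end of the side chain. C3-C2 rises to a double bond. C2-C8 drops from a triple bond to a double bond.

What is new in the product is a five-membered ring of C8, C2, C3, N6 and C9, which takes in both carbons of the former side chain. C2 now bears two double bonds, one to C3 and one to C8, and no hydrogen. C9 now bears N6, C8 and its hydrogen.

Geometries from B3LYP-D3(BJ)/def2-SVP; on them electronic energies in the gas phase, barriers from the minimum at the reactant end of the path. At B3LYP/def2-SVP this step's barrier is 84.9 kcal/mol, at B3LYP-D3(BJ)/def2-SVP 84.4 kcal/mol: a move by -0.5 kcal/mol. That move has a median of -0.9 kcal/mol in its class (32 steps computed alike) and runs from -1.7 kcal/mol to -0.5 kcal/mol in eight of ten: this step lies at the upper edge of that span. A next step of this class computed alike: its barrier at B3LYP/def2-SVP plus the class's median, give or take 0.8 kcal/mol, is what to expect at B3LYP-D3(BJ)/def2-SVP: it held in eight of ten or more of these steps. For this step the sum is 84.0 kcal/mol and the barrier at B3LYP-D3(BJ)/def2-SVP 84.4 kcal/mol: 0.4 kcal/mol apart, within the allowance; without the median added the miss is 0.5 kcal/mol; this step is itself among the 32 steps counted.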